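Methyl groups and bare ring nitrogens stand on either side of the moving bond in both molecules of this case. The first is compound P, `O=C(O)[C@H](c1c([c:2](C)[c:5](-[c:7]2[n:4]c3c(c(C)ccc3)[n:6]2[CH3:3])[n:1]c1C)-c1ccc(Cl)cc1)OC(C)(C)C`, in which C7 belongs to a five-membered ring with two nitrogens, fused to a benzene ring, and C5 belongs to a pyridine ring. The second is compound Q, `[CH3:13][c:8]1ccc[c:12]([c:14]1-[n:16]1[c:10]([CH3:9])c(c[n:15]1)C(=O)Nc1ccc2c(cccc2)n1)[CH3:11]`, in which N16 belongs to a five-membered ring with two adjacent nitrogens and C14 belongs to a benzene ring. The step, each time, is a turn about the bond that joins two aromatic rings, by way of the flat form. Alike in the two drawings is the pairing at the moving bond: a five-membered ring on one side, a six-membered ring on the other, and an atom on each flank of both rings. Different is the bond itself, carbon to carbon in compound P and nitrogen to carbon in compound Q, and the six-membered partner, which holds a ring nitrogen in the first drawing and only carbons in the second. A neural network potential named OrbMol v2 provided both energies and geometries. The first drawing carries a good deal beyond its flanking atoms. Its fused benzene ring bears a methyl group on the carbon next to the fusion atom that holds N6. Around the pyridine ring, a second methyl group follows N1, then a carbon bearing a tert-butoxy group and a carboxylic acid group, then a chlorophenyl ring beside C2. Of the four atoms beside the axis of compound P, N4 is bare, N6 bears a methyl group, N1 is bare and C2 bears a methyl group. Going through the plane brings N6 of compound P past N1 and N4 past C2. The methyl group on N6 is the one that carries H3. Where N6 of compound P passes N1, the nearest approach is H3···N1 at 2.47 Å. The angle between the two ring planes of compound P is about 45° in the first minimum, 1° at the saddle and about 45° in the second minimum. The potential imitates ωB97M-V with def2-TZVPD. The second drawing has its amide on the ring carbon next to C10, and the amide nitrogen leads to a quinoline unit, two fused six-membered rings, well away from the moving bond. Its benzene ring carries hydrogens at the three remaining positions. Of the four atoms beside the axis of compound Q, C8 bears a methyl group, C12 bears a methyl group, C10 bears a methyl group and N15 is bare. Going through the plane brings C10 of compound Q past C12 and N15 past C8. The methyl groups on C10, C12 and C8 carry H9, H11 and H13 in turn. Where C10 of compound Q passes C12, the nearest approach is H9···H11 at 1.94 Å. On the edge where N15 of compound Q faces C8, the closest contact at the transition state is N15···H13 at 2.40 Å. The angle between the two ring planes of compound Q moves from about 80° through 8° at the saddle to about 85°. At the transition state the dihedral angle C10-N16-C14-C8 of compound Q comes to 177°. N16-C14 of compound Q is 1.43 Å in the first minimum, 1.46 Å at the saddle point and 1.43 Å in the second minimum. At the saddle point the angle N16-C14-C12 of compound Q comes to 125°; it is 119° in the first minimum and 118° in the second minimum. Barriers count from the starting minimum, as gas-phase electronic energy. The energy profiles give a saddle point 3.8 kcal/mol above the start for compound P and a 32.4 kcal/mol barrier for compound Q. A single starting conformer stands behind each barrier. End minus start of compound P comes to 0.7 kcal/mol, and the two count as level. The end minus the start of compound Q comes to 0.0 kcal/mol, and the two count as level. One saddle point was found in each molecule, and others may exist. Set side by side, the two profiles yield one comparison in energy. Compound P passes over a barrier 28.6 kcal/mol lower than that of compound Q. The two moving bonds join different atoms, and the ring frameworks and side groups behind them are also unlike. These are different molecules, so a gap in barrier need not come from the axis alone.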